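How high is the barrier for `C=[C:3](C)[O:4]/[CH:9]=[C:2](\C)O>>C=[C:3](C)[C@:2](C)(O)[CH:9]=[O:4]`, and what does its transition state look like?

Good question, and we can take it in the order a person would who has only the drawing. A forecaster saw these structures with no numbers at hand. The forecaster thought first of a sigmatropic shift of a carbon group from oxygen to carbon.

Let us read the drawing before we follow that thought. In the reactant, C3 carries a methyl group and a methylene end, and it is bonded to O4. O4 is bonded to C9, and C9 is double-bonded to C2, which carries a methyl group and a hydroxyl group. In the product, C2 is a carbon with four carbon and oxygen neighbours, and C9 and O4 form a carbonyl group at the end of the chain. So the C2-C3 bond forms and the C3-O4 bond breaks, while C9-O4 rises to a double bond and C2-C9 drops to a single bond.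

Now back to the forecaster. The forecaster judged a concerted suprafacial shift with retention at the migrating carbon to be electronically unfavorable. It expected a highly polarized transition state with both partial bonds long. The forecaster pictured a tight pair of an oxygen fragment and a migrating carbon with cationic or radical character. It reasoned that the hydroxyl group on C2 should push the migration toward C2. The forecaster thought that the methyl group on C3 and the methylene end should help the migrating carbon carry that character, but was probably mistaken about the methylene end, since a cation or radical at C3 would be vinylic and not conjugated with the double bond. It assumed that the methyl group on C2 should stabilize the new quaternary centre. The forecaster reasoned that with no solvent to stabilize charge separation the shift should still cost considerably more than a rearrangement through a larger ring. The forecaster inferred a figure for the barrier from that comparison. It reasoned that C3 must travel from O4 to C2 with both bonds only partly made. It expected the forming C2-C3 bond to be slightly the longer of the two partial bonds. The forecaster judged bond making and bond breaking to be about equally advanced, and it expected a transition state central between reactant and product.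

Now let us turn to the calculation, one question at a time. The level is ωB97M-V/def2-TZVP//B3LYP-D3(BJ)/def2-SVP in the gas phase and the energies are given in electronic energy, unless something else is named; a barrier is counted from the minimum at the reactant end of the path. At the saddle point the reacting atoms C2, C3, O4 and C9 form a ring of four atoms. That saddle point has a single imaginary frequency of 860i cm-1. The path runs in one stage.

How high is it, then? With the saddle point and the minima on both sides kept as optimised at B3LYP-D3(BJ)/def2-SVP, the barrier in electronic energy above the minimum at the reactant end of the path in the gas phase comes to 69.8 kcal/mol at B3LYP-D3(BJ)/def2-SVP, 74.1 kcal/mol at M06-2X/def2-TZVP and 70.7 kcal/mol at ωB97M-V/def2-TZVP. The blind forecast of 36.0 kcal/mol for the barrier in electronic energy above the minimum at the reactant end of the path at ωB97M-V/def2-TZVP//B3LYP-D3(BJ)/def2-SVP in the gas phase lies 34.7 kcal/mol under the calculated value. For the step as a whole, the calculation adds a reaction energy of -14.1 kcal/mol in electronic energy between the minima at the two ends of the path at ωB97M-V/def2-TZVP//B3LYP-D3(BJ)/def2-SVP in the gas phase.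

Next come the two bonds that carry the shift. For the new carbon-carbon bond, the path offers C2-C3 measuring 1.53 Å at the product end of the path and C2-C3 measuring 2.04 Å at the transition state. The forecast of 2.10 Å for C2-C3 is 0.06 Å longer than the calculated value and counts as a hit. For the carbon-oxygen bond that breaks, the path starts with C3-O4 measuring 1.38 Å at the reactant end of the path and reaches C3-O4 measuring 1.74 Å at the transition state. The forecast of 2.00 Å for C3-O4 is 0.26 Å longer than the calculated value.

What does the motion across the saddle look like? In the imaginary mode, C2-C3 makes up 24% of the stretching of the two forming and breaking bonds in the imaginary mode, and C3-O4 makes up 76% of the stretching of the two forming and breaking bonds in the imaginary mode.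

To see how the electrons are shared out, we need two more kinds of number. The bond orders are of Wiberg's kind, in the IAO basis and the charges are IAO charges, at B3LYP-D3(BJ)/def2-SVP. Starting with the charges, the calculation places 0.21 e on C3 at the reactant end of the path and 0.17 e on C3 at the transition state. On the oxygen it places -0.31 e on O4 at the reactant end of the path and -0.31 e on O4 at the transition state. The receiving carbon has 0.18 e on C2 at the reactant end of the path and 0.10 e on C2 at the transition state. Judged by the charges on these atoms, the transition state is less polarized than the forecaster expected.

Last, how far have the bonds come? The optimised structure has C2-C3 with a bond order of 0.44 and C3-O4 with a bond order of 0.55. Along the chain it has C9-O4 with a bond order of 1.48 and C2-C9 with a bond order of 1.22. Measured against the two ends of the path, C2-C3 stands at 45% of its change in bond order, and C3-O4 stands at 46% of its change in bond order. The two forming and breaking bonds have made 45% of their change in bond order on average. On the look of the saddle point, the blind forecast that the transition state would be central holds: the transition state is central.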